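In the reactant `CNC(O)/[N:7]=[CH:8]\C` the nitrogen N7 and the carbon C8 are joined by a double bond. C8 carries a methyl group and the hydrogen H8. N7 is bonded on its other side to a carbon that bears a hydroxyl group and a methylamino group. In the product `CNC(O)/[NH+:7]=[C-:8]\C` the same skeleton is kept, but the former H8 now stands on N7, which is drawn with a positive formal charge, and C8 is drawn with a negative formal charge and keeps only the methyl group and its link to N7. Reading the two structures against each other, C8-H8 breaks and N7-H8 forms, and the hydrogen passes between two atoms that are themselves directly bonded. At the saddle point the reacting atoms H8, N7 and C8 form a ring of three atoms. The carbon with the hydroxyl group, the methylamino group and the methyl group on C8 are neighbours of the reacting atoms and keep all their bonds as drawn.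

The saddle point and the minima on both sides were optimised at B3LYP-D3(BJ)/def2-SVP in the gas phase; every other level enters as a single point on these structures. How high is the barrier of this hydrogen shift, and by how much does the number differ when another level is applied to the same structures? What does the dispersion term contribute? For the energies one convention applies: barriers are counted from the minimum at the reactant end of the path; unless something else is named they are given in electronic energy, in the gas phase, at B3LYP-D3(BJ)/def2-SVP.

The dispersion term is taken up at the start: at B3LYP-D3(BJ)/def2-SVP, in electronic energy, the D3(BJ) dispersion term moves the barrier, counted from the minimum at the reactant end of the path, by 0.3 kcal/mol, which counts as about the same. The next question concerns the two levels with the other basis set. For one of them, in electronic energy in the gas phase, the change from B3LYP-D3(BJ)/def2-SVP to M06-2X/def2-TZVP//B3LYP-D3(BJ)/def2-SVP moves the barrier, counted from the minimum at the reactant end of the path, by 0.0 kcal/mol, which counts as about the same. For the remaining one, in electronic energy in the gas phase, the change from B3LYP-D3(BJ)/def2-SVP to ωB97M-V/def2-TZVP//B3LYP-D3(BJ)/def2-SVP moves the barrier, counted from the minimum at the reactant end of the path, by 0.5 kcal/mol, which counts as about the same.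

With the shifts stated, the barriers themselves can be set side by side in the same order of levels: keeping the structures of the saddle point and of the minima on both sides as B3LYP-D3(BJ)/def2-SVP gave them, the barrier in electronic energy above the minimum at the reactant end of the path in the gas phase is 80.9 kcal/mol at B3LYP-D3(BJ)/def2-SVP, 80.6 kcal/mol at B3LYP/def2-SVP, 80.9 kcal/mol at M06-2X/def2-TZVP and 80.3 kcal/mol at ωB97M-V/def2-TZVP.

The remaining question is where the product minimum lies relative to the reactant minimum. For the geometry's own level the calculation finds a 36.9 kcal/mol reaction energy in electronic energy between the minima at the two ends of the path at B3LYP-D3(BJ)/def2-SVP in the gas phase. With the dispersion term left out, the result is a 36.9 kcal/mol reaction energy in electronic energy between the minima at the two ends of the path at B3LYP/def2-SVP//B3LYP-D3(BJ)/def2-SVP in the gas phase. The single points on the same minima yield a 36.4 kcal/mol reaction energy in electronic energy between the minima at the two ends of the path at M06-2X/def2-TZVP//B3LYP-D3(BJ)/def2-SVP in the gas phase and a 35.6 kcal/mol reaction energy in electronic energy between the minima at the two ends of the path at ωB97M-V/def2-TZVP//B3LYP-D3(BJ)/def2-SVP in the gas phase.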